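I stand at the reactant end of the path, and every bond is still as drawn on the left. The reaction as drawn is `CC[C:3]#[N+:1][CH2-:7].C1CC1[CH:4]=[CH2:8]>>CC[C:3]1=[N:1][CH2:7][CH2:8][C@H:4]1C1CC1`. As drawn, from left to right, this step is a 1,3-dipolar cycloaddition of a nitrile ylide to an alkene.

I read the left side. In the nitrile ylide, N1 sits between C3 and C7. C3 carries an ethyl group and is triply bonded to N1. N1 bears a positive formal charge. C7 is a methylene end and bears a negative formal charge. In the alkene, C4 carries a cyclopropyl group and is doubly bonded to C8. C8 is a methylene end as well.

Now the right side. C3 is bonded to C4, and C7 is bonded to C8, so two bonds must form: C3-C4 and C7-C8. The double bond C4-C8 drops to a single bond. C3 and N1 are doubly bonded here, and both formal charges are gone. The product holds a five-membered ring with one nitrogen in it. I check the hydrogens. C7 has two on both sides, C8 has two on both sides, and C4 has one on both sides, so no hydrogen moves. The ethyl group stays on C3. The cyclopropyl group stays on C4, and its three-membered ring is drawn whole on both sides. That is my inventory of the structures.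

I fix my terms now. Unless the sentence names something else, read every energy as electronic energy at B3LYP-D3(BJ)/def2-SVP in the gas phase and every barrier as measured from the complex of the two partners. The bond orders are of Wiberg's kind, in the IAO basis and the charges are IAO charges.

I walk the path from the reactant end. Where does the transition state lie? 39% of the stretch of the path in which the bonds change lies before the transition state. I look at C3-C4 and C7-C8 there. 39% into the stretch of the path in which the bonds change, the electronic energy at B3LYP-D3(BJ)/def2-SVP in the gas phase stands at 9.7 kcal/mol above the complex of the two partners; C3-C4 is 2.43 Å long (bond order 0.23), C7-C8 is 2.49 Å long (0.25). Is this transition state early or late? At the transition state the two forming bonds stand, on average, at 24% of their change in bond order; under 40% counts as early and over 60% as late, so it is early; the per cent of the stretch measures something else, the place on the way. How high is the barrier? The calculation gives a barrier that comes to 9.7 kcal/mol above the complex of the two partners, in electronic energy at B3LYP-D3(BJ)/def2-SVP in the gas phase. Right beside it stands a barrier that comes to 10.9 kcal/mol above the complex of the two partners, in electronic energy at ωB97M-V/def2-TZVP//B3LYP-D3(BJ)/def2-SVP in the gas phase. The path runs in one stage.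

I go on toward the product end. I turn to C3-C4 and C7-C8 once more. 97% into the stretch of the path in which the bonds change, the electronic energy at B3LYP-D3(BJ)/def2-SVP in the gas phase stands at 45.2 kcal/mol below the complex of the two partners; C3-C4 is 1.80 Å long (bond order 0.87), C7-C8 is 1.61 Å long (0.96). At 97% of that stretch the path is not yet at its end: the energy there lies 20.0 kcal/mol above the minimum at the product end of the path. The calculation finds a reaction energy of -65.2 kcal/mol between the minima at the two ends of the path, in electronic energy at B3LYP-D3(BJ)/def2-SVP in the gas phase. With the geometries unchanged, a better level, ωB97M-V/def2-TZVP, gives this step a reaction energy of -73.2 kcal/mol.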